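What is attached to the atoms that react when nitrous oxide meets this ester, and which bonds change?

Start from the drawing: `[N-:5]=[N+:9]=[O:6].C=CCOC(=O)[CH:2]=[CH2:3]>>C=CCOC(=O)[C@H:2]1[N:5]=[N:9][O:6][CH2:3]1`. As drawn, from left to right, this step is a 1,3-dipolar cycloaddition of nitrous oxide to an alkene.

Look at the alkene partner. C2 carries one hydrogen and the ester group, joined to it through the carbonyl carbon, and C3 beside it is a methylene end with two hydrogens. The ester oxygen bears an allyl group with its own carbon-carbon double bond. The other partner is a chain of three atoms: N5 at one end with a formal negative charge, N9 in the middle with a formal positive charge, and O6 at the other end. Two bonds form, each between an end of that chain and a carbon of the alkene. O6-C3 forms at the methylene end, and N5-C2 forms at the carbon with the ester group. C3-C2 drops to a single bond, and O6-N9 drops to a single bond. The product is a neutral five-membered ring of C2, N5, N9, O6 and C3, with a double bond between the two nitrogens, and C2 is drawn with a defined configuration.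

Barriers are told in electronic energy, at B3LYP-D3(BJ)/def2-SVP; a barrier is counted from the separated molecules; a solvent model enters by single points alone, on the geometries optimised in the gas phase. From a conductor-like polarizable continuum model of acetonitrile to the SMD (solvation model based on density) continuum model of acetonitrile this step's barrier goes from 23.1 kcal/mol to 21.3 kcal/mol, a shift of -1.8 kcal/mol with the change of model. Looking at all 284 counted steps of this class, eight of ten shifts lie from -1.9 kcal/mol to -1.2 kcal/mol, around a median of -1.5 kcal/mol; this step, itself counted, lies within that span. As for a further step of this class, take 1.5 kcal/mol off the value in the conductor-like model of acetonitrile, and the result estimates that step's barrier in the SMD model of acetonitrile; the margin on that is 0.4 kcal/mol (so far does the span reach from its median); what the margin covers is the shift's spread among the counted steps, not a model's error. For the step at hand, 23.1 kcal/mol less 1.5 kcal/mol gives 21.6 kcal/mol; in the SMD model of acetonitrile the calculation finds 21.3 kcal/mol; the two lie 0.3 kcal/mol apart, inside the margin; had nothing been taken off, 1.8 kcal/mol would lie between the two.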